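`CC/[N:6]=[C:7](\C)[N:8](c1ccco1)[C:1](C)=O>>CC[N:6](/[C:7](C)=[N:8]/c1ccco1)[C:1](C)=O`

`CC/[N:6]=[C:7](\C)[N:8](c1ccoc1)[C:1](C)=O>>CC[N:6](/[C:7](C)=[N:8]/c1ccoc1)[C:1](C)=O`

Taken from left to right as drawn, the one reaction is a 1,3-shift of an acyl group between the two nitrogens of an amidine and so is the other.

The single change between the two reactions is the ring carbon through which the furan ring is joined to N8: in the 2-furyl member it is the ring carbon next to the ring oxygen, and in the 3-furyl member it is the ring carbon one atom along from that one. On the left-hand side of each reaction stands an amidine in which N8 carries three groups: the furyl group, the acetyl group through C1, and C7 through a single bond. N6 is joined to C7 by a double bond there. On the right-hand side stands an isomer with the acetyl group on N6, and N8 carries two groups, the furyl group and C7. The right-hand side has the new bond C1-N6, and C1-N8 is lost. N8-C7 rises to a double bond, and C7-N6 drops to a single bond. All four changes are the same in both members. The furyl group sits on N8 on both sides of both reactions, directly on an atom whose bonds change. Its ring atoms are no part of these four bonds.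

For both members the reaction energy is taken between the reactant and the product, each at its lowest located minimum, right-hand side less left-hand side; the four numbers rest on the structures optimised in the gas phase; what is compared throughout is the electronic reaction energy at B3LYP-D3(BJ)/def2-SVP; lower means more negative or less positive, and a lower member is named only where the two differ by more than 1.0 kcal/mol.

In the gas phase the reaction energy of the 2-furyl member is -8.0 kcal/mol and that of the 3-furyl member -5.7 kcal/mol: the 2-furyl member is lower in reaction energy by 2.3 kcal/mol.

For the reaction energy in a conductor-like polarizable continuum model of acetonitrile the calculation returns -7.3 kcal/mol for the 2-furyl member and -5.0 kcal/mol for the 3-furyl member: the 2-furyl member is lower in reaction energy by 2.3 kcal/mol.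

The difference, the 3-furyl member's reaction energy less the 2-furyl member's, is what a formal exchange would cost or give: the 3-furyl member's reaction forwards together with the 2-furyl member's backwards.

On going from the gas phase to the conductor-like model of acetonitrile the reaction energy of the 2-furyl member shifts by +0.7 kcal/mol, the one of the 3-furyl member by +0.7 kcal/mol: the difference stays at +2.3 kcal/mol, the same to the tenth.

Within the class (68 counted pairs from 62 reactions), the median sizes are 0.3 kcal/mol for the shift of a reaction energy and 0.6 kcal/mol for the change of a difference; in eight pairs out of ten the change stays at 1.2 kcal/mol or less; for the 41 pairs that can be ranked in the gas phase, the ranking in the conductor-like model of acetonitrile is the same in 36, reversed in none and too close to call in 5; that count includes this pair.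

In the case of one more pair from this class, estimate the difference in the conductor-like model of acetonitrile by the one in the gas phase; eight times out of ten the two lie within 1.2 kcal/mol; of the 41 ranked pairs the ranking survives in 36; here the difference is no steadier than a single reaction energy, whose median shift is 0.3 kcal/mol against 0.6 kcal/mol; whether the continuum model is right in itself, these counts do not say.

The rule holds exactly here: the difference is the same to the tenth at both settings; and the 2-furyl member keeps the lower reaction energy from the gas phase to the conductor-like model of acetonitrile.

How often such an estimate holds was counted on some computed cases of the class; for further cases it may hold less often.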